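Question: for the cycloaddition `F[C:9]([CH:3]=[CH2:5])=[CH2:8].CO/[CH:6]=[CH:7]/[N+](=O)[O-]>>CO[C@@H:6]1[CH2:5][CH:3]=[C:9](F)[CH2:8][C@H:7]1[N+](=O)[O-]`, state which bonds change, and give the barrier and the reaction energy at each level that was applied to the optimised geometries.

Answer. Two bonds have to be made. C5-C6 forms between the unsubstituted methylene end of the diene `[CH2:5]=[CH:3][C:9](=[CH2:8])F` and the carbon of `CO/[CH:6]=[CH:7]/[N+](=O)[O-]` that bears the methoxy group. C8-C7 forms between the methylene end next to the fluorine-bearing C9 and the carbon that bears the nitro group. No bond breaks outright. C5-C3, C9-C8 and C6-C7 each drop to a single bond, and C3-C9 rises to a double bond. The product `CO[C@@H]1CC=C(F)C[C@H]1[N+](=O)[O-]` is thus a cyclohexene with fluorine on its double bond and with the methoxy and nitro groups on neighbouring ring carbons. At the saddle point the reacting atoms form a ring of six atoms, and the approach is exo.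

How high does this saddle point lie above the two reactants, how much energy is set free on the way to the product, and what becomes of both numbers when other levels are applied to the same set of optimised structures? For all that comes next, the level is B3LYP-D3(BJ)/def2-SVP in the gas phase and the energies are given in electronic energy, unless something else is named; a barrier is counted from the separated molecules.

At the level of the geometries themselves, the calculation finds a barrier of 17.0 kcal/mol in electronic energy above the separated molecules at B3LYP-D3(BJ)/def2-SVP in the gas phase. For the product side it finds a reaction energy in electronic energy between the separate, relaxed molecules of the two sides at B3LYP-D3(BJ)/def2-SVP in the gas phase that comes to -42.0 kcal/mol.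

The other levels are single points on these structures, taken one after another. The first of them yields a barrier of 18.6 kcal/mol in electronic energy above the separated molecules at M06-2X/6-31G(d)//B3LYP-D3(BJ)/def2-SVP in the gas phase. As for the shift, in electronic energy in the gas phase, the change from B3LYP-D3(BJ)/def2-SVP to M06-2X/6-31G(d)//B3LYP-D3(BJ)/def2-SVP raises the barrier, counted from the separated molecules, by 1.6 kcal/mol. Beside this barrier stands a reaction energy in electronic energy between the separate, relaxed molecules of the two sides at M06-2X/6-31G(d)//B3LYP-D3(BJ)/def2-SVP in the gas phase that comes to -48.2 kcal/mol.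

Next, with the triple-zeta basis set, comes a barrier of 23.0 kcal/mol in electronic energy above the separated molecules at M06-2X/def2-TZVP//B3LYP-D3(BJ)/def2-SVP in the gas phase. Here in electronic energy in the gas phase, the change from B3LYP-D3(BJ)/def2-SVP to M06-2X/def2-TZVP//B3LYP-D3(BJ)/def2-SVP raises the barrier, counted from the separated molecules, by 6.0 kcal/mol. The product side is described by a reaction energy in electronic energy between the separate, relaxed molecules of the two sides at M06-2X/def2-TZVP//B3LYP-D3(BJ)/def2-SVP in the gas phase that comes to -42.1 kcal/mol.

The third single point has a barrier of 18.7 kcal/mol in electronic energy above the separated molecules at PBE0-D3(BJ)/def2-TZVP//B3LYP-D3(BJ)/def2-SVP in the gas phase. Against the geometry's own level, in electronic energy in the gas phase, the change from B3LYP-D3(BJ)/def2-SVP to PBE0-D3(BJ)/def2-TZVP//B3LYP-D3(BJ)/def2-SVP raises the barrier, counted from the separated molecules, by 1.7 kcal/mol. It goes with a reaction energy in electronic energy between the separate, relaxed molecules of the two sides at PBE0-D3(BJ)/def2-TZVP//B3LYP-D3(BJ)/def2-SVP in the gas phase that comes to -45.6 kcal/mol.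

The fourth single point has a barrier of 24.2 kcal/mol in electronic energy above the separated molecules at ωB97M-V/def2-TZVP//B3LYP-D3(BJ)/def2-SVP in the gas phase. Its companion is a reaction energy in electronic energy between the separate, relaxed molecules of the two sides at ωB97M-V/def2-TZVP//B3LYP-D3(BJ)/def2-SVP in the gas phase that comes to -44.6 kcal/mol. For the shift, in electronic energy in the gas phase, the change from B3LYP-D3(BJ)/def2-SVP to ωB97M-V/def2-TZVP//B3LYP-D3(BJ)/def2-SVP raises the barrier, counted from the separated molecules, by 7.2 kcal/mol.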